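A: The bonds that change in `CO[C:1]1=[N:9][C@H:6](OC)[CH2:5]1>>CO[C:1](/[N:9]=[CH:6]/OC)=[CH2:5]` are C5-C6, C5-C1, N9-C6 and C1-N9. Only C5-C6 breaks, and no new bond forms between atoms that were apart.

B: Where do those atoms stand in the reactant?

A: They make up one four-membered ring, closed through C1, N9, C6 and C5. C1-N9 is the one double bond of the ring, and the other ring bonds are single.

B: And the substituents?

A: C1 carries a methoxy group, and so does C6. C6 also carries one hydrogen and is the stereocentre of the reactant. C5 is a methylene group between C1 and C6. Neither structure bears a formal charge.

B: If C5-C6 breaks, what is left at C5 and C6?

A: Among the ring atoms, C5 remains joined to C1 alone and C6 remains joined to N9 alone. C5-C1 rises to a double bond. N9-C6 rises to a double bond. C1-N9 drops to a single bond.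

B: Does any atom change its neighbours apart from C5 and C6?

A: N9 stays bonded to C1 and C6 on both sides of the arrow, and C1 keeps its methoxy group. C5 keeps both hydrogens and C6 keeps its one, so no hydrogen moves.

B: What does the product look like, then?

A: It is an open chain running C5, C1, N9, C6, with a double bond at each end of the chain. C6 is now a doubly bonded carbon with one hydrogen and its methoxy group, so the product has no stereocentre.

B: No structure was relaxed in a solvent: each number there rests on single points at the gas-phase geometries and is set against the gas phase; energies are electronic, at B3LYP-D3(BJ)/def2-SVP, the barrier counted from the minimum at the reactant end of the path; 0.5 kcal/mol or less counts as about the same.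

A: In the calculation, the opening of the ring at C5-C6 has a barrier of 22.5 kcal/mol in the gas phase.

B: With the conductor-like model, acetonitrile raises the barrier by 1.2 kcal/mol; toluene raises it by 0.6 kcal/mol.

A: With SMD, acetonitrile raises the barrier by 1.8 kcal/mol; toluene raises it by 1.1 kcal/mol.

B: For acetonitrile SMD leaves the barrier 0.6 kcal/mol above the conductor-like model's, the larger of the two gaps between the models.

A: By charge is meant the IAO charge.

B: The labelled atoms are C1, C5, C6 and N9, the ring atoms of the reactant as drawn; at them C5-C6 breaks, C5-C1 and N9-C6 rise to double bonds, and C1-N9 drops to a single bond.

A: Signs aside, the labelled atoms bear 0.16 e more charge at the transition state than at the reactant end of the path.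

B: In every 100 steps computed alike whose labelled atoms bear over 0.10 e more charge, signs aside, at the transition state, acetonitrile in the conductor-like model lowers the barrier in 64, raises it in 16 and leaves it about the same in 20: this step belongs to the 16 with the higher barrier; in SMD acetonitrile raises this step's barrier.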